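Start at the reactant end of the path, where every bond is still as drawn, and read the reaction from left to right: `C=C[C:4]#[N+:9][O-:6].CS(=O)(=O)/[N:5]=[CH:2]/C>>C=C[C:4]1=[N:9][O:6][C@@H:2](C)[N:5]1S(C)(=O)=O`. The step drawn here, read from left to right, is a 1,3-dipolar cycloaddition of a nitrile oxide to an imine.

Take the left partner. C4 carries a vinyl group and is joined by a triple bond to N9. N9 has a formal plus charge and a bond to O6, which has a formal minus charge. Now the right partner. Here N5 and C2 share a double bond. N5 carries the methanesulfonyl group, and C2 carries a methyl group and one hydrogen.

Compare the two sides of the arrow, and you can list what must happen. Two bonds form, C4-N5 and O6-C2. Read around the product and you meet C4, N9, O6, C2 and N5, a ring of five atoms. Three of these atoms, C4, N9 and O6, come from the left partner, and two, N5 and C2, come from the right. C4-N9 is drawn in the product as a double bond. N5-C2 drops to a single bond. The product is drawn with no formal charges, and the vinyl group, with its carbon-carbon double bond, is drawn alike on both sides. So you have two new bonds to follow.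

Two conventions for the walk. Unless something else is named, an energy here is an electronic energy at B3LYP-D3(BJ)/def2-SVP in the gas phase and a barrier is counted from the complex of the two partners. The bond orders are of Wiberg's kind, in the IAO basis.

Where on the path does the transition state lie? The transition state comes at 43% of the stretch of the path in which the bonds change. In the calculation, the climb to that saddle point comes out as a barrier of 16.0 kcal/mol above the complex of the two partners, in electronic energy at B3LYP-D3(BJ)/def2-SVP in the gas phase. Right beside it stands a barrier of 17.8 kcal/mol above the complex of the two partners, in electronic energy at ωB97M-V/def2-TZVP//B3LYP-D3(BJ)/def2-SVP in the gas phase.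

Which of the two new bonds has come further at that saddle point? At the transition state, O6-C2 and C4-N5 are about equally far along. And how far have they come in bond order? At the transition state the two forming bonds stand, on average, at 31% of their change in bond order; under 40% counts as early and over 60% as late, so it is early; the per cent of the stretch measures something else, the place on the way.

Now look again at the atoms C4, N5, O6 and C2. At 50% of the stretch of the path in which the bonds change, the electronic energy at B3LYP-D3(BJ)/def2-SVP in the gas phase is 15.3 kcal/mol above the complex of the two partners, with C4-N5 at 2.02 Å (bond order 0.41), O6-C2 at 2.00 Å (0.40).

Do C4-N5 and O6-C2 change together or one after the other? Along the path O6-C2 and C4-N5 change together. By what point of the stretch has each made half of its change? O6-C2 has made half of its change by 56% of the stretch of the path in which the bonds change, and C4-N5 has made half of its change by 57% of that stretch. The path runs in one stage.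

Keep walking and read C4-N5 and O6-C2 at a new point. At 96% of the stretch of the path in which the bonds change, the electronic energy at B3LYP-D3(BJ)/def2-SVP in the gas phase is 17.9 kcal/mol below the complex of the two partners, with C4-N5 at 1.52 Å (bond order 0.95), O6-C2 at 1.52 Å (0.86). At 96% of that stretch the path is not yet at its end: the energy there lies 7.1 kcal/mol above the minimum at the product end of the path. The calculation gives the step a -25.0 kcal/mol reaction energy between the minima at the two ends of the path, in electronic energy at B3LYP-D3(BJ)/def2-SVP in the gas phase.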